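`[N-:4]=[N+:6]=[O:5].CCOC(=O)/[CH:8]=[CH:7]/C`

The ring at the transition state has five atoms, and the bonds change inside it: N4, N6, O5, C7 and C8. The reaction as drawn is `[N-:4]=[N+:6]=[O:5].CCOC(=O)/[CH:8]=[CH:7]/C>>CCOC(=O)[C@@H:8]1[N:4]=[N:6][O:5][C@H:7]1C`.

As drawn, from left to right, this step is a 1,3-dipolar cycloaddition of nitrous oxide to an alkene.

In the nitrous oxide, N6 stands in the middle with a positive formal charge, N4 is the end with a negative formal charge, and O5 is the other end. In the alkene, C7 carries the methyl group and C8 the ester group. Two bonds form, O5-C7 and N4-C8, and these close the ring. C7-C8 drops to a single bond, and so does O5-N6.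

How high is the barrier of this step? And what does that number become when the kind of energy, the level or the medium is changed, with the saddle point kept?

Energies are given in electronic energy at ωB97M-V/def2-TZVP//B3LYP-D3(BJ)/def2-SVP in the gas phase and a barrier is counted from the separated molecules, unless something else is named. On that footing, the step has a barrier that comes to 27.8 kcal/mol in electronic energy above the separated molecules at ωB97M-V/def2-TZVP//B3LYP-D3(BJ)/def2-SVP in the gas phase.

What happens as terms are added to the bare electronic energy? Zero-point energy is the opening addition, and the calculation then has a barrier that comes to 28.8 kcal/mol in electronic energy with zero-point energy above the separated molecules at ωB97M-V/def2-TZVP//B3LYP-D3(BJ)/def2-SVP in the gas phase. Enthalpy is the next kind, with a barrier that comes to 28.0 kcal/mol in enthalpy above the separated molecules at ωB97M-V/def2-TZVP//B3LYP-D3(BJ)/def2-SVP in the gas phase. Free energy comes after it, with a barrier that comes to 39.7 kcal/mol in free energy (harmonic, 1 atm) above the separated molecules at ωB97M-V/def2-TZVP//B3LYP-D3(BJ)/def2-SVP in the gas phase.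

The soft vibrations call for a separate word. The treatment of low modes after Grimme gives each vibration an entropy between that of a harmonic oscillator and that of a free rotor, the softer the vibration the closer to the rotor, while zero-point energy and enthalpy stay harmonic. With that treatment, the step has a barrier that comes to 40.2 kcal/mol in free energy (low modes after Grimme, 1 atm) above the separated molecules at ωB97M-V/def2-TZVP//B3LYP-D3(BJ)/def2-SVP in the gas phase.

One choice remains among the kinds of energy: the standard state. The harmonic treatment then gives a barrier that comes to 37.8 kcal/mol in free energy (harmonic, 1 M) above the separated molecules at ωB97M-V/def2-TZVP//B3LYP-D3(BJ)/def2-SVP in the gas phase. The treatment of the low modes gives a barrier that comes to 38.3 kcal/mol in free energy (low modes after Grimme, 1 M) above the separated molecules at ωB97M-V/def2-TZVP//B3LYP-D3(BJ)/def2-SVP in the gas phase.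

What does the level of theory do when the structures stay the same? One set of structures, the saddle point and the minima on both sides as optimised at B3LYP-D3(BJ)/def2-SVP, gives a barrier in electronic energy above the separated molecules in the gas phase of 23.3 kcal/mol at B3LYP-D3(BJ)/def2-SVP, 28.1 kcal/mol at ωB97X-D/6-311+G(d,p), 27.6 kcal/mol at ωB97X-D/def2-SVP and 27.8 kcal/mol at ωB97M-V/def2-TZVP. Two of these levels can be set against the level of the geometries. With B3LYP-D3(BJ)/def2-SVP as the reference, ωB97X-D/def2-SVP//B3LYP-D3(BJ)/def2-SVP gives a barrier, counted from the separated molecules, that is 4.3 kcal/mol higher, in electronic energy in the gas phase. With B3LYP-D3(BJ)/def2-SVP as the reference, ωB97X-D/6-311+G(d,p)//B3LYP-D3(BJ)/def2-SVP gives a barrier, counted from the separated molecules, that is 4.8 kcal/mol higher, in electronic energy in the gas phase.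

What does a continuum around the molecules do to the barrier? Two models of one solvent come up here. Going from the gas phase to a conductor-like polarizable continuum model of toluene at B3LYP-D3(BJ)/def2-SVP, in electronic energy, moves the barrier, counted from the separated molecules, by 0.4 kcal/mol: the two values count as about the same. Going from the gas phase to the SMD (solvation model based on density) continuum model of toluene at B3LYP-D3(BJ)/def2-SVP, in electronic energy, moves the barrier, counted from the separated molecules, by 0.3 kcal/mol: the two values count as about the same. The same two kinds of model of a second solvent are next. Going from the gas phase to a conductor-like polarizable continuum model of acetonitrile at B3LYP-D3(BJ)/def2-SVP, in electronic energy, moves the barrier, counted from the separated molecules, by 0.7 kcal/mol: the two values count as about the same. Going from the gas phase to the SMD (solvation model based on density) continuum model of acetonitrile at B3LYP-D3(BJ)/def2-SVP, in electronic energy, moves the barrier, counted from the separated molecules, by 0.8 kcal/mol: the two values count as about the same.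

Where does the step lead once the five-membered ring is closed? The step has a reaction energy that comes to 2.1 kcal/mol in electronic energy between the minima at the two ends of the path at B3LYP-D3(BJ)/def2-SVP in the gas phase. It also has a reaction energy that comes to -4.5 kcal/mol in electronic energy between the minima at the two ends of the path at ωB97M-V/def2-TZVP//B3LYP-D3(BJ)/def2-SVP in the gas phase.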